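Which bonds have to be made and broken in `c1ccc([C:5]#[N+:2][CH2-:1])cc1.C[C:8]#[C:4]c1ccco1>>C[C:8]1=[C:4](c2ccco2)[C:5](c2ccccc2)=[N:2][CH2:1]1`, and what barrier does this step have in two kinds of calculation, set beside the other steps of its class?

Two bonds have to be made, C5-C4 and C1-C8, and the drawing breaks none. The step drawn here, read from left to right, is a 1,3-dipolar cycloaddition of a nitrile ylide to an alkyne.

The ylide is `c1ccc([C:5]#[N+:2][CH2-:1])cc1`, a chain of three atoms with a benzene ring on its carbon end. C5 carries that ring and is joined to N2 by a triple bond, and N2 carries the positive charge. C1, at the other end of the chain, is a methylene end with two hydrogens and the negative charge, singly bonded to N2. The alkyne is `C[C:8]#[C:4]c1ccco1`, with no hydrogen on either carbon of its triple bond. C8 carries a methyl group, and C4 carries a furan ring, joined through the ring carbon next to the oxygen.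

The product `C[C:8]1=[C:4](c2ccco2)[C:5](c2ccccc2)=[N:2][CH2:1]1` contains a new five-membered ring with one nitrogen in it. C4-C8, drawn as a triple bond in the alkyne, is a double bond here, with the methyl group on C8 and the furan ring on C4. C5 bears the benzene ring and a double bond to N2, C1 is a ring methylene carbon bonded to N2 and C8, and both formal charges are gone.

Barriers from the separated molecules, in electronic energy, in the gas phase, on geometries optimised at B3LYP-D3(BJ)/def2-SVP. 14.7 kcal/mol at B3LYP/def2-SVP, 5.4 kcal/mol at B3LYP-D3(BJ)/def2-SVP: this step's barrier moves by -9.3 kcal/mol between the two. The class's own record, 143 steps computed alike: a median move of -6.3 kcal/mol, eight of ten from -9.1 kcal/mol to -5.2 kcal/mol: this step lies under the lower end of that span. The barrier at B3LYP-D3(BJ)/def2-SVP of a next step computed alike is estimated by its barrier at B3LYP/def2-SVP with the class's median added, give or take 2.8 kcal/mol: in the class itself that held for eight of ten or more of the steps. With nothing added this step's barriers at B3LYP/def2-SVP and at B3LYP-D3(BJ)/def2-SVP lie 9.3 kcal/mol apart; once the median is added the distance is 3.0 kcal/mol (the sum: 8.4 kcal/mol): outside the allowance. This step is itself among the 143 steps counted.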